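In the reaction `C/[CH:4]=[N+:8](/C)[O-:1].NC(=O)[CH:3]=[CH2:9]>>C[C@H:4]1[N:8](C)[O:1][C@@H:3](C(N)=O)[CH2:9]1`, the left-hand reactant carries a methyl group and one hydrogen on C4, and C4 is double-bonded to N8. N8 bears another methyl group and O1, and as drawn N8 has a formal positive charge and O1 a formal negative one. Three atoms in a row, O1, N8 and C4, thus make up the reacting unit of this partner, with one open end at O1 and the other at C4. The other partner is a primary amide with a carbon-carbon double bond next to the carbonyl carbon: C3 is the alkene carbon joined to the amide group and holds one hydrogen, and C9 is the methylene end. Reading across the arrow, each end of the three-atom unit meets one carbon of the double bond: C4 pairs with C9, and O1 pairs with C3. C4-C9 forms as a new bond, and O1-C3 forms as a new bond. C4-N8 drops to a single bond, and C9-C3 drops to a single bond. The nitrogen-oxygen bond stays in place, and N8 keeps its methyl group. A ring closes, so this is a cycloaddition of a three-atom unit and a two-atom unit. The product is a five-membered ring whose members, in order, are C4, N8, O1, C3 and C9; C4 holds the methyl group, C3 holds the amide group, and C9 is the ring's methylene. The formal charges of N8 and O1 are absent from the product. C4 and C3 are both stereocentres, each drawn with a defined configuration.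

No structure was relaxed in a solvent: each number there rests on single points at the gas-phase geometries and is set against the gas phase; energies are electronic, at B3LYP-D3(BJ)/def2-SVP, the barrier counted from the complex of the two partners; 0.5 kcal/mol or less counts as about the same. For this exo transition state, with the amide carbonyl group s-cis to the reacting C9-C3 double bond, the calculation gives a barrier of 16.5 kcal/mol in the gas phase. For acetonitrile, the conductor-like model raises the barrier by 1.3 kcal/mol; SMD raises it by 1.2 kcal/mol. For toluene, the conductor-like model raises the barrier by 0.8 kcal/mol; SMD raises it by 1.3 kcal/mol. Acetonitrile and toluene leave the barrier about where the other does, 0.5 kcal/mol apart, both in the conductor-like model. The charges are IAO charges. The labelled atoms are O1, N8 and C4 of the oxygen-bearing reactant and C3 and C9 of the amide-bearing alkene; at them C4-C9 and O1-C3 form, and C4-N8 and C9-C3 each drop to a single bond. At the transition state the labelled atoms bear 0.24 e less charge, signs aside, than at the reactant end of the path. Of every 100 steps computed alike whose labelled atoms bear over 0.10 e less charge, signs aside, at the transition state, acetonitrile in the conductor-like model lowers the barrier in 31, leaves it about the same in 37 and raises it in 32: this step is one of the 32 with the higher barrier; in SMD acetonitrile raises this step's barrier.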